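Question: for the ring closure `Fc1ccc([C:6]#[N+:4][O-:1])cc1.O=C[C:3](Cl)=[CH2:8]>>O=C[C@:3]1(Cl)[C:6](c2ccc(F)cc2)=[N:4][O:1][CH2:8]1`, what would a reader of the bare structures say about the barrier, the lengths of the two new bonds and the position of the transition state, and what does the calculation say on each point?

The forecaster could see the two drawn reactants, the drawn product, the list of bonds that change, the level and the medium. It could see no energy, no length and no bond order of the calculation. To fix the names, partner A is `[O-:1][N+:4]#[C:6]c1ccc(F)cc1`, which bears O1, N4 and C6, and partner B is `[CH2:8]=[C:3](Cl)C=O`, which bears C3 and C8. On the drawings, C6 carries the fluorinated aryl ring and is triply bonded to N4, which bears the positive formal charge beside the negative O1. C3 carries the chlorine and the aldehyde group, and C8 is the methylene end of the alkene. C6-C3 forms and O1-C8 forms, so a ring of five atoms closes, made of O1, N4, C6, C3 and C8. In the product C6-N4 drops to a double bond and C3-C8 drops to a single bond.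

From these structures the forecaster reasoned that both new bonds would be made in one step, though unevenly. It mistook the carbon end of partner A for the more nucleophilic terminus, which in a nitrile oxide is the oxygen, and reasoned from this mistake that the carbon-carbon bond should develop ahead of the oxygen-carbon bond. The forecaster thought that the aldehyde group and the chlorine would make the alkene electron-poor, and that this should bring the barrier below that of a plain alkene. The forecaster assumed that the complex of the two partners would be only weakly bound, and it guessed the barrier from that starting point accordingly. For the geometry, the forecaster expected the carbon-carbon distance to take a value typical of such a cycloaddition with an activated alkene. The oxygen-carbon distance should, in the forecaster's view, be noticeably the longer of the two. Both distances were expected to lie well above their product values, so the forecaster pictured a geometry that would be closer to the reactants than to the product.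

Now the calculation, beginning with the geometry. The optimised saddle point is the one with the aldehyde carbonyl group s-cis to the reacting double bond, its reacting atoms form a ring of five atoms, and it has a single imaginary frequency of 441i cm-1. The carbon-carbon contact comes out as C6-C3 measuring 2.27 Å at the transition state. On this distance, the forecast of 2.15 Å for C6-C3 is 0.12 Å shorter than the calculated value and counts as a hit. At the other end of the ring the calculation finds O1-C8 measuring 2.04 Å. The forecast of 2.55 Å for O1-C8 is 0.51 Å longer than the calculated value. The guess that the oxygen-carbon distance would be the longer of the two does not hold. For reference, the closed ring has C6-C3 measuring 1.52 Å at the product end of the path and O1-C8 measuring 1.44 Å.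

How far have the bonds come at that point? A convention is needed here: by bond order is meant the Wiberg bond order in the IAO basis, by charge the IAO charge, at B3LYP-D3(BJ)/def2-SVP. Bond by bond, C6-C3 stands at 26% of its change in bond order at the transition state, and O1-C8 stands at 38% of its change in bond order. The guess that the carbon-carbon bond would develop ahead of the oxygen-carbon bond does not hold. Across the pair, the two forming bonds have made 32% of their change in bond order on average. The same analysis yields a synchronicity of 0.81 at the transition state. As to where the saddle point lies along the path, the blind forecast that the transition state would be early holds: this is an early transition state.

What remains is the height of the climb. For what follows, energies are given in electronic energy at ωB97M-V/def2-TZVP//B3LYP-D3(BJ)/def2-SVP in the gas phase, unless something else is named, and a barrier is counted from the complex of the two partners. The ring closure ends with a -38.8 kcal/mol reaction energy in electronic energy between the minima at the two ends of the path at ωB97M-V/def2-TZVP//B3LYP-D3(BJ)/def2-SVP in the gas phase. Reaching the saddle point takes a barrier in electronic energy above the complex of the two partners at ωB97M-V/def2-TZVP//B3LYP-D3(BJ)/def2-SVP in the gas phase that comes to 16.6 kcal/mol. Concerning this energy, the blind forecast of 12.0 kcal/mol for the barrier in electronic energy above the complex of the two partners at ωB97M-V/def2-TZVP//B3LYP-D3(BJ)/def2-SVP in the gas phase lies 4.6 kcal/mol under the calculated value.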